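Which of the two new bonds in this step gets ahead of the other?

The step as drawn is `O=[C:9]=[C:3](F)F.CC(C)(F)[C:2]#[CH:7]>>CC(C)(F)[C:2]1=[CH:7][C:3](F)(F)[C:9]1=O`. As drawn, from left to right, this step is a [2+2] cycloaddition of a ketene with an alkyne to a cyclobutenone. Partner A is `O=[C:9]=[C:3](F)F`, which bears C3 and C9, and partner B is `[CH:7]#[C:2]C(C)(C)F`, which bears C2 and C7.

What has to change? Two bonds form, C3-C7 and C9-C2. The product holds a four-membered ring. C3-C9 drops to a single bond, and C2-C7 goes from a triple to a double bond. What sits on the reacting atoms? C3 bears two fluorine atoms and C9 bears the oxygen. C2 bears a carbon with two methyl groups and a fluorine atom, and C7 bears one hydrogen. The two ends of partner A thus differ, and so do the two ends of partner B. Do the two new bonds then build at one pace?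

How long are they at the saddle point? The optimised structure has 2.74 Å for C3-C7 and 1.98 Å for C9-C2 at the transition state. The finished ring has C3-C7 at 1.52 Å at the product end of the path and C9-C2 at 1.50 Å.

How far has each bond come? Charges are IAO charges and bond orders are Wiberg bond orders in the IAO basis, at B3LYP-D3(BJ)/def2-SVP. The transition state carries a C3-C7 bond order of 0.09 at the transition state and a C9-C2 bond order of 0.33. Measured against the whole change, C3-C7 has made 9% of its change in bond order, and C9-C2 has made 32% of its change in bond order. Along the path C3-C7 lags behind C9-C2. The path runs in two stages through a single transition state, with no minimum between them.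

What of the two bonds that were multiple at the start? The same structure holds a C3-C9 bond order of 1.47 at the transition state and a C2-C7 bond order of 2.48.

Where between reactant and product does this point lie? The two forming bonds have made 21% of their change in bond order on average, and this is an early transition state.

How high is the climb to it? The level is ωB97M-V/def2-TZVP//B3LYP-D3(BJ)/def2-SVP in the gas phase, the energies are given in free energy (low modes after Grimme, 1 atm) and a barrier is counted from the separated molecules, unless something else is named. For this step the calculation gives a 20.9 kcal/mol barrier at ωB97M-V/def2-TZVP//B3LYP-D3(BJ)/def2-SVP in the gas phase, in free energy (low modes after Grimme, 1 atm), above the separated molecules.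

Which partner gives electrons on the way up? Partner B has given up 0.21 e of charge at the transition state, and partner A has taken up 0.21 e of charge at the transition state. What do the two carbons of partner B look like? C7 has -0.21 e on C7 at the reactant end of the path, against -0.12 e on C7 at the transition state. C2 has -0.04 e on C2 at the reactant end of the path, against 0.01 e on C2 at the transition state. Which pairing of filled and empty orbitals lies closer? The gap from the HOMO of partner B to the LUMO of partner A at B3LYP-D3(BJ)/def2-SVP, 4.9 eV, is smaller than the gap from the HOMO of partner A to the LUMO of partner B at B3LYP-D3(BJ)/def2-SVP, 7.1 eV.

What does it cost, in electronic energy, to bend each partner into shape? The electronic distortion energy of partner A at B3LYP-D3(BJ)/def2-SVP in the gas phase, 15.0 kcal/mol, is larger than that of partner B, 3.5 kcal/mol. What comes back from the contact between them? The two bent partners show an electronic interaction energy of -15.7 kcal/mol between the two distorted partners at the transition state at B3LYP-D3(BJ)/def2-SVP in the gas phase. The 15.0 kcal/mol of electronic energy to distort partner A, the 3.5 kcal/mol of electronic energy to distort partner B and the electronic interaction energy of -15.7 kcal/mol between them add up to the barrier of 2.8 kcal/mol in electronic energy above the separated molecules at B3LYP-D3(BJ)/def2-SVP in the gas phase.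

Where does the step end? Its balance, from the separate molecules to the ring, is a -58.3 kcal/mol reaction energy at ωB97M-V/def2-TZVP//B3LYP-D3(BJ)/def2-SVP in the gas phase, in free energy (low modes after Grimme, 1 atm), between the separate, relaxed molecules of the two sides.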